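`[H]/[N:7]=[NH+:8]/[CH2-:2].[H]/[O+]=[C:9](\[CH2-])[C:5](N)=O`

Two bonds have to be made, C2-C9 and N7-C5, and one has to be broken, C5-C9. The partners are `[H]/[N:7]=[NH+:8]/[CH2-:2]` and `[H]/[O+]=[C:9](\[CH2-])[C:5](N)=O`, and the product is `C=[C:9](O)[CH2:2][NH:8][NH:7][C:5](N)=O`.

What does that mean for the skeleton? In the second partner, C9 carries the amide carbon C5 directly. In the product, the chain C2, N8, N7 stands between them: C9 is joined to C2, and C5 is joined to N7. The three-atom unit of the small partner is thus inserted into the carbon-carbon link. In the drawn structures N7-N8 drops to a single bond, as does the bond from C9 to its oxygen, and the bond from C9 to its terminal CH2 rises to a double bond.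

What shape does the saddle point take? The reacting atoms C2, N8, N7, C5 and C9 form a ring of five atoms there. The geometries of the saddle point and of the minima beside it were optimised at B3LYP-D3(BJ)/def2-SVP; the other levels are single points on those structures.

How high is the climb, and how does the number differ from one level to another on this saddle point? For what comes next, energies are given in electronic energy at B3LYP-D3(BJ)/def2-SVP in the gas phase, unless something else is named, and a barrier is counted from the separated molecules.

What does leaving out the correction term in the geometry's own level do? By the computed energies, in electronic energy in the gas phase, the change from B3LYP-D3(BJ)/def2-SVP to B3LYP/def2-SVP//B3LYP-D3(BJ)/def2-SVP raises the barrier, counted from the separated molecules, by 7.3 kcal/mol.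

What of the next level, with another basis set as well? Here, in electronic energy in the gas phase, the change from B3LYP-D3(BJ)/def2-SVP to M06-2X/def2-TZVP//B3LYP-D3(BJ)/def2-SVP raises the barrier, counted from the separated molecules, by 2.9 kcal/mol.

And the last level in the series? For it, in electronic energy in the gas phase, the change from B3LYP-D3(BJ)/def2-SVP to ωB97M-V/def2-TZVP//B3LYP-D3(BJ)/def2-SVP raises the barrier, counted from the separated molecules, by 2.8 kcal/mol.

Which barriers stand beside these shifts? The calculation finds that, keeping the structures of the saddle point and of the minima on both sides as B3LYP-D3(BJ)/def2-SVP gave them, the barrier in electronic energy above the separated molecules in the gas phase is 41.4 kcal/mol at B3LYP-D3(BJ)/def2-SVP, 48.7 kcal/mol at B3LYP/def2-SVP, 44.3 kcal/mol at M06-2X/def2-TZVP and 44.2 kcal/mol at ωB97M-V/def2-TZVP.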